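`C[C:10](=[O:7])[C:4](c1cccnc1)=[C:6]=[O:5].CO[C:9]#[CH:1]`

Which bonds change between which atoms in the step below, and how far apart do two computed values of its barrier lie, for this step and beside others of its class?

On C4 of `C[C:10](=[O:7])[C:4](=[C:6]=[O:5])c1cccnc1` sit a pyridine ring, attached through the ring carbon next but one to the ring nitrogen, and an acetyl group, whose carbonyl carbon C10 holds a methyl group and the oxygen O7. C4 also has a double bond to the ketene carbon C6, which has a second double bond to O5. In `[CH:1]#[C:9]OC` the two alkyne carbons are C9 and C1: C9 carries a methoxy group through its oxygen, and C1 carries a hydrogen. The step as drawn is `C[C:10](=[O:7])[C:4](c1cccnc1)=[C:6]=[O:5].CO[C:9]#[CH:1]>>CO[c:9]1[o:7][c:10](C)[c:4](-c2cccnc2)[c:6](=[O:5])[cH:1]1`. As drawn, from left to right, this step is a [4+2] cycloaddition of an alpha-oxoketene with an alkyne to a 4H-pyran-4-one.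

Two bonds form: O7-C9 joins the acetyl oxygen to the methoxy-bearing alkyne carbon, and C6-C1 joins the ketene carbon to the alkyne carbon that holds the hydrogen. No bond breaks as drawn. Along O7, C10, C4 and C6 the drawn double bonds change place: O7-C10 drops to a single bond, C10-C4 rises to a double bond, and C4-C6 drops to a single bond. C9-C1 drops from a triple to a double bond. What is new in `CO[c:9]1[cH:1][c:6](=[O:5])[c:4](-c2cccnc2)[c:10](C)[o:7]1` is a six-membered ring closed by O7-C9 and C6-C1, holding the oxygen O7 and five carbons: C9 now bears the methoxy group and O7, C1 its hydrogen, C10 the methyl group, C4 the pyridine ring, and C6 the carbonyl oxygen O5.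

Both barriers are electronic energies in the gas phase, counted from the separated molecules, on geometries from B3LYP-D3(BJ)/def2-SVP. This step's barrier is 11.9 kcal/mol at B3LYP/def2-SVP and 5.6 kcal/mol at B3LYP-D3(BJ)/def2-SVP: it moves by -6.3 kcal/mol. Over 47 steps of the class, computed alike, that change has a median of -5.9 kcal/mol; its middle eight tenths run from -7.9 kcal/mol to -5.5 kcal/mol: this step lies inside that span. The barrier at B3LYP/def2-SVP with the class's median added came within 2.0 kcal/mol of the barrier at B3LYP-D3(BJ)/def2-SVP in eight of ten or more of these steps: allow for as much on a next step of the class. On this step itself 11.9 kcal/mol with the median added gives 6.0 kcal/mol, 0.4 kcal/mol from the 5.6 kcal/mol at B3LYP-D3(BJ)/def2-SVP: within that allowance.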